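In the reaction `C[N+:1](=[CH2:6])[N-:2]C(=O)c1ccccc1.[CH:5]#[CH:7]>>C[N:1]1[CH2:6][CH:5]=[CH:7][N:2]1C(=O)c1ccccc1`, a benzoyl group sits on the nitrogen N2 and a methyl group on the neighbouring nitrogen N1, while the two carbons of the other molecule carry one hydrogen each. The step drawn here, read from left to right, is a 1,3-dipolar cycloaddition of an azomethine imine to an alkyne. The left side holds two molecules. The azomethine imine contains an open chain of three atoms, C6, N1 and N2: C6 is a methylene end joined to N1 by a double bond, N1 carries the formal positive charge, and N2 carries the formal negative charge. The alkyne is acetylene, whose carbons C5 and C7 share a triple bond. The right side holds one molecule, with a five-membered ring of N1, C6, C5, C7 and N2 and no formal charge on any atom. Two bonds are new there: C6-C5 joins the methylene end to one alkyne carbon, and N2-C7 joins the nitrogen bearing the benzoyl group to the other alkyne carbon. What is gone is one of the two bonds between C6 and N1, so C6-N1 drops to a single bond, and one of the three between C5 and C7, so C5-C7 drops to a double bond. Throughout this class two molecules become one; geometries, harmonic frequencies and energies are all computed at B3LYP-D3(BJ)/def2-SVP in the gas phase; each reaction energy is the difference between the separate, relaxed molecules of the two sides: what the product side has, less what the reactant side has. This step's reaction energy: -63.0 kcal/mol in electronic energy, -58.1 kcal/mol with zero-point energy; the correction is +4.9 kcal/mol. The correction is a change in zero-point energy, the energy that every vibration keeps even at absolute zero: two molecules end as one, so free motion has turned into further vibrations, and the product side holds more zero-point energy. Class aside, over 22,029 computed steps in which two molecules become one, none larger than 28 non-hydrogen atoms, the median of the corrections is +4.5 kcal/mol and four in five fall between +3.4 kcal/mol and +5.6 kcal/mol; so a step of no known class is estimated by its electronic reaction energy plus 4.5 kcal/mol, with 1.1 kcal/mol as the margin. That margin comes from the classes counted, most of them cycloadditions, and holds less often outside them. Set apart as this class, 137 counted steps show a median correction of +4.4 kcal/mol, with +4.0 kcal/mol to +4.7 kcal/mol for four in five; the step told here stands over that range. The reaction energy with zero-point energy of a further step of this class is estimated by its electronic reaction energy plus 4.4 kcal/mol, the margin being 0.4 kcal/mol (how far that range reaches from its median); it is the correction's spread that the margin measures: how accurate the reaction energy is at this level is another matter. The coarser rule, worked on this step, gives -58.5 kcal/mol where the calculation has -58.1 kcal/mol: 0.4 kcal/mol apart, inside the coarser rule's margin of 1.1 kcal/mol. Worked with the class's median, -63.0 kcal/mol plus 4.4 kcal/mol comes to -58.6 kcal/mol, 0.5 kcal/mol from the computed -58.1 kcal/mol, outside the class's margin of 0.4 kcal/mol; on this step the rule by the count of molecules is the closer of the two.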